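Bonds to make and break in `[H]/[N:5]=[CH:2]/[CH:1]=[C:10](/C)[NH2:9].C=[CH:7]C>>C=[C:7](C)[C:10](C)(/[CH:1]=[CH:2]\[NH2:5])[NH2:9]`: C10-C7, N5-H7 and C7-H7. A carbon-carbon bond forms, a hydrogen-nitrogen bond forms, a carbon-hydrogen bond breaks, a carbon-carbon single bond becomes a double bond, a carbon-carbon double bond becomes a single bond and a carbon-nitrogen double bond becomes a single bond: this pattern the step shares with the other members of its class, steps that start from two molecules, all from a public data set, all recomputed at one level. The class takes in which changing bonds share an atom and leaves out all else in a structure; in size the members go up to 9 non-hydrogen atoms.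

One molecule, `[H]/[N:5]=[CH:2]/[CH:1]=[C:10](/C)[NH2:9]`, is an open chain. N5 is an imine nitrogen with one hydrogen, double-bonded to C2; C2 carries a hydrogen and is singly bonded to C1; C1 carries a hydrogen and is double-bonded to C10. C10 ends the chain and bears a methyl group and the amino group of N9. The other molecule, `C=[CH:7]C`, is propene: C7 is its middle carbon, bearing H7 and a methyl group, and double-bonded to the methylene end. C10-C7 forms between the end of the chain and the middle carbon of propene. C7-H7 breaks and N5-H7 forms at the nitrogen end of the chain. N5-C2 drops to a single bond, C1-C2 rises to a double bond and C10-C1 drops to a single bond. At the saddle point C10, C1, C2, N5, H7 and C7 make a ring of six atoms, and N9 lies outside it. In the product, `C=[C:7](C)[C:10](C)([NH2:9])/[CH:1]=[CH:2]\[NH2:5]`, C10 bears methyl, amino, C1 and C7; C7 bears the methylene and methyl groups and no hydrogen; N5 bears two hydrogens, the former H7 among them.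

Both barriers count from the separated molecules, at B3LYP-D3(BJ)/def2-SVP in the gas phase, with geometries and harmonic frequencies of that level; in this class two molecules meet at the saddle point. The energy that vibrations keep at absolute zero, the zero-point energy, differs between starting point and saddle point: that difference is added to the electronic barrier. A correction of -1.5 kcal/mol leads from this step's barrier of 42.6 kcal/mol in electronic energy to 41.1 kcal/mol with zero-point energy. Four in five of 48 counted steps of the class show a correction from -2.0 kcal/mol to -0.3 kcal/mol, median -1.2 kcal/mol; this step's correction lies inside that range. The rule to carry over: electronic barrier less 1.2 kcal/mol gives the barrier with zero-point energy, within 0.9 kcal/mol for at least four in five counted steps. Tried on this step: 42.6 kcal/mol with 1.2 kcal/mol taken off comes to 41.4 kcal/mol; the calculation gives 41.1 kcal/mol: 0.3 kcal/mol off, inside the margin.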